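`C[C:2]1([N+:1](C)(C)[O-:4])CC[CH2:6]1>>C[C:2]1=[CH:6]CC1.C[N:1](C)[OH:4]`

`C[N+:1](C)([O-:4])[C:2]1(C2OCCO2)CC[CH2:6]1>>C[N:1](C)[OH:4].C1COC([C:2]2=[CH:6]CC2)O1`

Each of the two reactions drawn here, read from left to right, is a Cope elimination.

What stays the same is the reacting core: the methyl member and the 1,3-dioxolan-2-yl member both start from a four-membered carbon ring carrying an amine oxide on C2. N1 is bonded to C2, to two methyl groups and to O4; it bears the positive charge and O4 the negative one. C6 is a ring carbon bonded directly to C2, and H6 is one of its hydrogens. In both reactions the H6-O4 bond forms, the H6-C6 bond breaks and the C2-N1 bond breaks, while C6-C2 rises to a double bond. The one group that differs sits directly on C2, a reacting atom. In the methyl member it is a methyl group. In the 1,3-dioxolan-2-yl member it is a five-membered ring with two oxygens, joined to C2 through the carbon between those oxygens; no bond of that ring changes as drawn. Both reactions give dimethylhydroxylamine, in which N1 is bonded to O4 and O4 to the former H6. The other product is a cyclobutene with the double bond between C2 and C6, and the varied group stays on C2.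

The energies in both media rest on the geometries optimised in the gas phase; two barriers that lie 1.0 kcal/mol or less apart count as too close to call; both members' barriers are counted from the reactant at its lowest located minimum; electronic energy and the level B3LYP-D3(BJ)/def2-SVP apply to every barrier here.

In the gas phase one finds a barrier of 23.5 kcal/mol for the methyl member and of 21.7 kcal/mol for the 1,3-dioxolan-2-yl member; between the two lies a gap of 1.8 kcal/mol, the 1,3-dioxolan-2-yl member being the lower.

For the methyl member the barrier in a conductor-like polarizable continuum model of toluene is 25.9 kcal/mol, for the 1,3-dioxolan-2-yl member it is 24.2 kcal/mol; between the two lies a gap of 1.7 kcal/mol, the 1,3-dioxolan-2-yl member being the lower.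

From the gas phase to the conductor-like model of toluene the methyl member's barrier moves by +2.4 kcal/mol and the 1,3-dioxolan-2-yl member's by +2.5 kcal/mol; taken as the 1,3-dioxolan-2-yl member's barrier less the methyl member's, the gap is -1.8 kcal/mol in the gas phase and -1.7 kcal/mol in the conductor-like model of toluene, a move of 0.1 kcal/mol.

With 65 pairs of 82 reactions of this class counted, the sizes of the moves have these medians: 2.3 kcal/mol for a barrier, 0.7 kcal/mol for a gap; for eight of ten gaps the move is 1.3 kcal/mol or less; of the 57 pairs whose gap is called in the gas phase, the order in the conductor-like model of toluene is the same in 47, the reverse in none and too close to call in 10; the class's count takes in this pair too.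

Should a further pair of this class come up, the gap in the gas phase stands for the gap in the conductor-like model of toluene, give or take 1.3 kcal/mol in eight cases of ten; the barriers themselves move at least twice as far: 2.3 kcal/mol in the median against 0.7 kcal/mol; none of these numbers says how accurate the continuum model is.

Worked on this pair: a move of 0.1 kcal/mol, within the allowance of 1.3 kcal/mol; the pair's order holds: the 1,3-dioxolan-2-yl member has the lower barrier in the gas phase and in the conductor-like model of toluene.

How often such an estimate holds was counted on some computed cases of the class; for further cases it may hold less often.

B3LYP-D3(BJ)/def2-SVP puts the gas-phase barriers too low: on the same geometries ωB97M-V/def2-TZVP gives 33.6 kcal/mol for the methyl member and 30.9 kcal/mol for the 1,3-dioxolan-2-yl member.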